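Let us start with what is drawn. The diene `[CH2:1]=[CH:3]/[CH:5]=[CH:6]/F` is a chain of four carbons, C1, C3, C5 and C6, with a fluorine on the terminal carbon C6 and a plain methylene end at C1. The partner `O=C1[CH:4]=[CH:7]C(=O)C(Cl)=C1` is a six-membered ring with two carbonyl groups and two ring double bonds. One of these carries a chlorine; the other, C7-C4, carries only hydrogens, and each of its carbons sits next to a carbonyl carbon. C1-C7 forms and C6-C4 forms. C1-C3 drops to a single bond, C5-C6 drops to a single bond, C7-C4 drops to a single bond, and C3-C5 rises to a double bond. The reacting atoms form a ring of six at the transition state, in the endo shape, and we arrive at `O=C1C=C(Cl)C(=O)[C@@H]2CC=C[C@H](F)[C@H]12`.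

How high is the climb? The forecaster reasoned that both carbonyl groups pull density out of the ring double bonds, and that the chlorine pulls out some more. The diene was expected to act as the giver of electrons. The forecaster thought that the fluorine neither helps nor hurts the diene much. It reasoned that the barrier should therefore lie below that of a pair without such groups. For the reaction energy, the forecaster argued that turning two pi bonds into two sigma bonds should release a good deal of energy. It thought that the lost conjugation of the attacked double bond with its carbonyls would take back part of the gain.

Before any number goes on the board we fix our convention: the level is ωB97M-V/def2-TZVP//B3LYP-D3(BJ)/def2-SVP in the gas phase and the energies are given in electronic energy, unless something else is named; a barrier is counted from the separated molecules. For this saddle point the calculation gives a 13.5 kcal/mol barrier in electronic energy above the separated molecules at ωB97M-V/def2-TZVP//B3LYP-D3(BJ)/def2-SVP in the gas phase. On the height of the climb: the blind forecast of 14.0 kcal/mol for the barrier in electronic energy above the separated molecules at ωB97M-V/def2-TZVP//B3LYP-D3(BJ)/def2-SVP in the gas phase came out 0.5 kcal/mol too high, which counts as a hit. The blind forecast of -33.0 kcal/mol for the reaction energy in electronic energy between the separate, relaxed molecules of the two sides at ωB97M-V/def2-TZVP//B3LYP-D3(BJ)/def2-SVP in the gas phase came out 12.7 kcal/mol too high.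

Now we change the starting point of the count. With the same saddle point we find a 15.8 kcal/mol barrier in electronic energy above the complex of the two partners at ωB97M-V/def2-TZVP//B3LYP-D3(BJ)/def2-SVP in the gas phase. At the level of the geometry itself, counted from the complex of the two partners the barrier in electronic energy at B3LYP-D3(BJ)/def2-SVP in the gas phase is 5.5 kcal/mol higher than counted from the separated molecules. Keep basis-set superposition in mind: with a double-zeta basis, partners that sit close use each other's basis functions, so the complex and the saddle point both come out a few kcal/mol too low relative to the separated molecules.

Finally we change the level and leave everything else alone: keeping the structures of the saddle point and of the minima on both sides as B3LYP-D3(BJ)/def2-SVP gave them, the barrier in electronic energy above the separated molecules in the gas phase is 6.6 kcal/mol at B3LYP-D3(BJ)/def2-SVP, 18.6 kcal/mol at B3LYP/6-31G(d), 10.4 kcal/mol at M06-2X/6-311+G(d,p), 12.8 kcal/mol at M06-2X/def2-TZVP and 13.5 kcal/mol at ωB97M-V/def2-TZVP.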